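Read the drawing before anything else, and start with the groups on the atoms that react: `COC(=O)[C:6]1=[C:9](C(C)=O)[N:5](C)[C:10](=[O:1])[C:7]1=[O:2]>>COC(=O)[C:6](/[C:9](C(C)=O)=[N:5]/C)=[C:7]=[O:2].[C-:10]#[O+:1]`. As drawn, from left to right, this step is a loss of carbon monoxide from a pyrrole-2,3-dione to an imidoylketene. What do you see in the reactant? A ring of five atoms, so go round it. N5 bears a methyl group and is bonded to C9 and C10. C9 bears an acetyl group and has a double bond to C6. C6 bears the methyl ester group and is bonded to C7. C7 and C10 are the two ring carbonyl carbons: C7 holds O2, C10 holds O1, and the two carbons are bonded to each other. The acetyl group and the methyl ester group stay as drawn on both sides of the arrow.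

What are the neighbours of C10? In the ring they are N5 and C7. Which bonds must break, then? Exactly those two: N5-C10 breaks and C10-C7 breaks. That takes C10 out of the ring with O1 still on it, and C10-O1 rises to the triple bond of carbon monoxide.

And what of the four ring atoms that remain? N5-C9 rises to a double bond, C6-C9 drops to a single bond, and C7-C6 rises to a double bond. What is new in the larger product? The ring is gone, and the chain ends in a ketene: C7 now bears O2 and C6 alone, and N5 bears its methyl group and C9.

In this class one molecule passes through the saddle point; level, geometries and harmonic frequencies: B3LYP-D3(BJ)/def2-SVP, gas phase; both barriers count from the reactant at its lowest located minimum. The energy that vibrations keep at absolute zero, the zero-point energy, differs between starting point and saddle point: that difference is added. A correction of -3.4 kcal/mol leads from 43.5 kcal/mol in electronic energy to 40.1 kcal/mol with zero-point energy. 176 reactions counted for the class: a median correction of -3.5 kcal/mol, four in five between -3.7 kcal/mol and -3.2 kcal/mol. What to try on a further reaction of the class: take off 3.5 kcal/mol, allow a margin of 0.3 kcal/mol; at least four cases in five stayed inside that. Here: 40.0 kcal/mol with the median correction, 40.1 kcal/mol by the calculation: 0.1 kcal/mol apart, inside the margin.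

How often such an estimate holds was counted on some computed cases of the class; for further cases it may hold less often.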